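At the reactant end of the path stand two partners, a ring and an open chain, and the step between them is drawn as `O=c1o[cH:4][cH:3][cH:6][cH:8]1.CCS[CH:2]=[CH2:5]>>CCS[C@H:2]1[C@H:4]2OC(=O)[C@H:8]([CH:6]=[CH:3]2)[CH2:5]1`. The step drawn here, read from left to right, is a Diels-Alder reaction of a 2-pyrone with an alkene.

The ring partner has a ring oxygen and, bonded to that oxygen, a carbonyl carbon that carries a further oxygen. Going round from the ring oxygen, the remaining ring atoms are C4, C3, C6 and C8, so C4 stands next to the ring oxygen and C8 next to the carbonyl carbon. Each of these four carbons bears one hydrogen. The alkene has C2 and C5 joined by its double bond: C2 carries the ethylthio group through sulfur, and C5 is a methylene end.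

Two bonds form, C8-C5 and C4-C2, so C8 and C4, the two ends of that run of ring carbons, each gain a bond to an alkene carbon. The drawing asks for further changes: C5-C2, C8-C6 and C3-C4 each drop to a single bond, and C6-C3 rises to a double bond. In the drawn product C2 is bonded to sulfur, C4 and C5, C4 to the ring oxygen, C3 and C2, and C8 to the carbonyl carbon, C6 and C5. The ester group stays, and it now links C4 and C8 as a bridge across the new carbon ring.

For what comes, the setting, unless another is named: electronic energy, B3LYP-D3(BJ)/def2-SVP, the gas phase; a barrier is measured from the complex of the two partners. Throughout, the bond orders are of Wiberg's kind, in the IAO basis and the charges are IAO charges. The atoms to look at are C8 and C5, and C4 and C2: the point at 2% of the stretch of the path in which the bonds change has an electronic energy at B3LYP-D3(BJ)/def2-SVP in the gas phase of 11.6 kcal/mol above the complex of the two partners, with 2.60 Å for C8-C5 (bond order 0.06), 2.67 Å for C4-C2 (0.05).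

Do C8-C5 and C4-C2 change together, or one after the other? Along the path C8-C5 and C4-C2 change together. The path runs in one stage. At what point of the stretch is each of them midway? C8-C5 has made half of its change by 52% of the stretch of the path in which the bonds change, and C4-C2 has made half of its change by 55% of that stretch.

Where does the transition state lie? The transition state comes at 49% of that stretch. The climb to it is a 27.1 kcal/mol barrier at B3LYP-D3(BJ)/def2-SVP in the gas phase, in electronic energy, above the complex of the two partners. Beside that stands a 29.6 kcal/mol barrier at ωB97M-V/def2-TZVP//B3LYP-D3(BJ)/def2-SVP in the gas phase, in electronic energy, above the complex of the two partners.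

How far have the bond changes come there? Judged by how far the bond changes have come at the transition state, 42% on average (under 40% early, over 60% late), the transition state is central; the per cent of the stretch says where it lies on the way, which is another measure. Which of the two new bonds has come further at that point? C8-C5 and C4-C2 are about equally far along at the transition state.

Then C8-C5 and C4-C2 once more: the point at 75% of the stretch of the path in which the bonds change has an electronic energy at B3LYP-D3(BJ)/def2-SVP in the gas phase of 15.3 kcal/mol above the complex of the two partners, with 1.90 Å for C8-C5 (bond order 0.76), 1.92 Å for C4-C2 (0.74). From the point at 75% of that stretch the energy has 30.2 kcal/mol yet to fall to the minimum at the product end of the path. The step has a -14.9 kcal/mol reaction energy at B3LYP-D3(BJ)/def2-SVP in the gas phase, in electronic energy, between the minima at the two ends of the path.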